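The step as drawn is `CC(C)[C:9]1=[CH:3][CH2:1]S[CH2:6]1>>CC(C)[c:9]1[cH:3][cH:1]s[cH:6]1.[H][H]`. An isopropyl group sits on C9, and C9 carries the ring double bond to C3. C1 and C6 are both methylene carbons, and each is bonded to the ring sulfur. C6 also has C9 as a neighbour, with the isopropyl group one atom away, while the other neighbour of C1 is C3. Each of these two methylene carbons gives up one hydrogen. On the right, the ring has lost those two hydrogens and the isopropyl group still stands on C9. H1-C1 breaks, C6-H6 breaks, and H1-H6 forms in the same step.

The step drawn here, read from left to right, is a loss of dihydrogen from a five-membered ring (a 1,4-elimination across the ring).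

How high is the climb to the saddle point of this step? And how far does that height move with the kind of energy quoted, or with the method used on the same geometries?

The setting, unless another is named: electronic energy, ωB97M-V/def2-TZVP//B3LYP-D3(BJ)/def2-SVP, the gas phase, with a barrier measured from the reactant at its lowest located minimum. On that footing, the step faces a 63.2 kcal/mol barrier above the reactant at its lowest located minimum, in electronic energy at ωB97M-V/def2-TZVP//B3LYP-D3(BJ)/def2-SVP in the gas phase.

That figure is the bare electronic one. What does zero-point energy do to it? The saddle point now stands at a 58.5 kcal/mol barrier above the reactant at its lowest located minimum, in electronic energy with zero-point energy at ωB97M-V/def2-TZVP//B3LYP-D3(BJ)/def2-SVP in the gas phase. As a shift, the barrier, counted from the reactant at its lowest located minimum, falls by 4.7 kcal/mol when electronic energy with zero-point energy takes the place of electronic energy at B3LYP-D3(BJ)/def2-SVP in the gas phase.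

The enthalpy of activation is the heat content of the transition state minus the heat content of the reactant. For this step the calculation finds a 58.0 kcal/mol barrier above the reactant at its lowest located minimum, in enthalpy at ωB97M-V/def2-TZVP//B3LYP-D3(BJ)/def2-SVP in the gas phase. As a shift, the barrier, counted from the reactant at its lowest located minimum, falls by 5.2 kcal/mol when enthalpy takes the place of electronic energy at B3LYP-D3(BJ)/def2-SVP in the gas phase.

Next, the step shows a 59.3 kcal/mol barrier above the reactant at its lowest located minimum, in free energy (harmonic, 1 atm) at ωB97M-V/def2-TZVP//B3LYP-D3(BJ)/def2-SVP in the gas phase. Counted against the electronic figure, the barrier, counted from the reactant at its lowest located minimum, falls by 3.9 kcal/mol when free energy (harmonic, 1 atm) takes the place of electronic energy at B3LYP-D3(BJ)/def2-SVP in the gas phase.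

What about the low modes? With Grimme's treatment, the step has a 59.1 kcal/mol barrier above the reactant at its lowest located minimum, in free energy (low modes after Grimme, 1 atm) at ωB97M-V/def2-TZVP//B3LYP-D3(BJ)/def2-SVP in the gas phase. Counted the same way, the barrier, counted from the reactant at its lowest located minimum, falls by 4.1 kcal/mol when free energy (low modes after Grimme, 1 atm) takes the place of electronic energy at B3LYP-D3(BJ)/def2-SVP in the gas phase.

The standard state is the last switch in this series. The harmonic treatment now comes to a 59.3 kcal/mol barrier above the reactant at its lowest located minimum, in free energy (harmonic, 1 M) at ωB97M-V/def2-TZVP//B3LYP-D3(BJ)/def2-SVP in the gas phase. The treatment after Grimme comes to a 59.1 kcal/mol barrier above the reactant at its lowest located minimum, in free energy (low modes after Grimme, 1 M) at ωB97M-V/def2-TZVP//B3LYP-D3(BJ)/def2-SVP in the gas phase.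

Now keep the structures and swap the method. How far apart do the methods stand? On the geometries optimised at B3LYP-D3(BJ)/def2-SVP, the saddle point's and those of the minima on both sides, the barrier in electronic energy above the reactant at its lowest located minimum in the gas phase comes to 60.3 kcal/mol at B3LYP-D3(BJ)/def2-SVP, 64.4 kcal/mol at B3LYP-D3(BJ)/6-31G(d), 67.4 kcal/mol at M06-2X/6-31G(d), 65.5 kcal/mol at ωB97X-D/def2-SVP and 63.2 kcal/mol at ωB97M-V/def2-TZVP.

Taking the methods one at a time, going from B3LYP-D3(BJ)/def2-SVP to B3LYP-D3(BJ)/6-31G(d)//B3LYP-D3(BJ)/def2-SVP, in electronic energy in the gas phase, raises the barrier, counted from the reactant at its lowest located minimum, by 4.1 kcal/mol. Next, going from B3LYP-D3(BJ)/def2-SVP to M06-2X/6-31G(d)//B3LYP-D3(BJ)/def2-SVP, in electronic energy in the gas phase, raises the barrier, counted from the reactant at its lowest located minimum, by 7.1 kcal/mol. And going from B3LYP-D3(BJ)/def2-SVP to ωB97X-D/def2-SVP//B3LYP-D3(BJ)/def2-SVP, in electronic energy in the gas phase, raises the barrier, counted from the reactant at its lowest located minimum, by 5.2 kcal/mol.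

Where does the step lead? The step has a reaction energy of 14.8 kcal/mol between the minima at the two ends of the path, in electronic energy at ωB97M-V/def2-TZVP//B3LYP-D3(BJ)/def2-SVP in the gas phase. It also has a reaction energy of 14.5 kcal/mol between the minima at the two ends of the path, in electronic energy at B3LYP-D3(BJ)/def2-SVP in the gas phase.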